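`C[C:1](C)=[C:7]=O.C[C:9](C)=[C:6]=O`

Two methyl groups sit on C1 of the one reactant, `C[C:1](C)=[C:7]=O`, and two on C9 of its partner, `C[C:9](C)=[C:6]=O`. The carbon next to each, C7 in the one molecule and C6 in the other, carries a doubly bonded oxygen and no further group. The product is `C[C:1]1(C)[C:7](=O)[C:9](C)(C)[C:6]1=O`. The step drawn here, read from left to right, is a [2+2] cycloaddition of two ketenes to a cyclobutane-1,3-dione. The two reactants are one compound, drawn twice: a ketene in which an oxygen is doubly bonded to a carbon, and that carbon is doubly bonded in turn to the carbon bearing the two methyl groups. No hydrogen stands on any of the four reacting carbons. The product is a single molecule built on a four-membered ring of carbon atoms. The new bonds are C1-C6 and C7-C9, each joining a methyl-bearing carbon of one reactant to the carbonyl carbon of the other. C1-C7 drops to a single bond, and C9-C6 drops to a single bond. As drawn in the product, C1 and C9 each have four carbon neighbours, two methyl carbons and two ring carbons, while C7 and C6 each have two ring carbons and a doubly bonded oxygen. All energies are electronic energies in the gas phase; the geometries come from B3LYP-D3(BJ)/def2-SVP and stay the same at both levels; a reaction energy is the difference between the separate, relaxed molecules of the two sides. This step's reaction energy is -32.8 kcal/mol at B3LYP-D3(BJ)/def2-SVP and -26.4 kcal/mol at B3LYP-D3(BJ)/def2-TZVP: a shift of +6.4 kcal/mol. For this class (52 counted steps), the shift has its median at +6.9 kcal/mol; +6.0 kcal/mol to +8.0 kcal/mol holds eight of ten; this step is among those counted and lies inside that span. With a further step of this class in hand, add 6.9 kcal/mol to the value at B3LYP-D3(BJ)/def2-SVP, and the result estimates that step's reaction energy at B3LYP-D3(BJ)/def2-TZVP, give or take 1.1 kcal/mol, as far as that span reaches from the median; that margin is on the change of level alone. This step by the rule: -32.8 kcal/mol plus 6.9 kcal/mol comes to -25.9 kcal/mol; the calculation at B3LYP-D3(BJ)/def2-TZVP has -26.4 kcal/mol, a gap of 0.5 kcal/mol, inside the margin. This step's reaction energy is better taken from ωB97M-V/def2-TZVP, which on the same geometries gives -34.1 kcal/mol.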